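How far does the barrier of this step depend on which of the two calculations I read, and what should I allow for on a next step of the same class?

Start with the structures as drawn: `CC(=O)[N:4]=[S@@:3](c1c(F)c(F)c(F)c(F)c1F)[CH2:1][C:7](C)=[CH2:5]>>CC(=O)[N:4]([CH2:5][C:7](C)=[CH2:1])[S:3]c1c(F)c(F)c(F)c(F)c1F`. The step drawn here, read from left to right, is a [2,3] rearrangement of an allyl sulfilimine to an N-allyl sulfenamide.

Take the sulfur atom. In the reactant, S3 carries three groups: N4, a pentafluorophenyl ring and the methylene carbon C1, and it is drawn with a defined configuration. N4 is double-bonded to S3 and carries an acetyl group, whose carbonyl carbon is bonded directly to the nitrogen. C1 is joined to C7, which bears a methyl group and is double-bonded to the terminal methylene carbon C5. Counting along the bonds, N4, S3, C1, C7 and C5 make an open chain with N4 at one end and C5 at the other.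

The two ends of that chain are the atoms that join: C5-N4 forms. At the sulfur, C1-S3 breaks. Along the carbon chain, C7-C1 rises to a double bond and C5-C7 drops to a single bond. The sulfur-nitrogen bond, drawn double in the reactant, is drawn single in the product. In the product, N4 bears three groups: S3, the acetyl group and the methylene carbon C5. S3 has two bonds, one to N4 and one to the ring, and C1 is now the terminal methylene carbon of the alkene.

Geometries from B3LYP-D3(BJ)/def2-SVP; on them electronic energies in the gas phase, barriers from the reactant at its lowest located minimum. This step's barrier is 13.4 kcal/mol at B3LYP/def2-SVP and 12.2 kcal/mol at B3LYP-D3(BJ)/def2-SVP: it moves by -1.2 kcal/mol. In its class 70 steps are computed alike, median move -2.0 kcal/mol; eight of ten moves range from -3.3 kcal/mol to -0.8 kcal/mol: this step lies inside that span. On a next step computed alike the B3LYP/def2-SVP barrier and the class's median together estimate the barrier that B3LYP-D3(BJ)/def2-SVP would give, allowance 1.3 kcal/mol: in eight of ten cases or more a counted step stayed within the allowance. If nothing is added, this step's barrier at B3LYP/def2-SVP is 1.2 kcal/mol off the one at B3LYP-D3(BJ)/def2-SVP; counting the median in, the sum is 11.4 kcal/mol, the distance 0.8 kcal/mol: within the allowance. The 70 steps counted include this step. B3LYP-D3(BJ)/def2-SVP puts this step's barrier too low: on the same geometries ωB97M-V/def2-TZVP gives 23.5 kcal/mol.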